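`C[C:7](=[CH2:1])[C:2](F)=[CH2:9].c1coc(C[CH:8]=[O:6])c1`

Let us look at what is on the board. We have a methyl group on C7 and a fluorine on C2, two neighbouring carbons flanked by the methylene ends C1 and C9, and an aldehyde whose carbon C8 carries a furan ring through a methylene link. The whole change reads `C[C:7](=[CH2:1])[C:2](F)=[CH2:9].c1coc(C[CH:8]=[O:6])c1>>C[C:7]1=[C:2](F)[CH2:9][C@H:8](Cc2ccco2)[O:6][CH2:1]1`. As we draw it, C9-C8 and C1-O6 are new bonds, C2-C7 rises to a double bond, and C9-C2, C7-C1 and C8-O6 each drop to a single bond. So a six-membered ring closes, with O6 in it.

The step drawn here, read from left to right, is a hetero-Diels-Alder reaction of a diene with a heterodienophile.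

How hard should this be? From the structures alone the forecaster reasoned that an aldehyde carrying only an alkyl group would be a poor partner for a diene. It reasoned that the methyl on C7 and the fluorine on C2 would leave the diene only moderately electron-rich. The forecaster concluded that nothing here would strongly lower the barrier. The forecaster expected the trade of pi bonds for sigma bonds to release energy. It reasoned that the strong carbonyl pi bond would make the gain smaller than for an all-carbon partner. The fluorine staying on a doubly bonded carbon was thought to keep the gain moderate.

Now a word on how we count: unless something else is named, barriers are counted from the separated molecules and given in electronic energy, in the gas phase, at ωB97M-V/def2-TZVP//B3LYP-D3(BJ)/def2-SVP. The calculation gives a 23.6 kcal/mol barrier above the separated molecules, in electronic energy at ωB97M-V/def2-TZVP//B3LYP-D3(BJ)/def2-SVP in the gas phase. On the height of the climb, the blind forecast of 27.0 kcal/mol for the barrier in electronic energy above the separated molecules at ωB97M-V/def2-TZVP//B3LYP-D3(BJ)/def2-SVP in the gas phase proved 3.4 kcal/mol too high.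

Next, the starting point. The two molecules also form a complex at the reactant end of the path. Starting there, we get a 27.5 kcal/mol barrier above the complex of the two partners, in electronic energy at ωB97M-V/def2-TZVP//B3LYP-D3(BJ)/def2-SVP in the gas phase. Let us ask the same question of the method that built the geometries. Counted from the complex of the two partners the barrier in electronic energy at B3LYP-D3(BJ)/def2-SVP in the gas phase is 6.2 kcal/mol higher than counted from the separated molecules. The depth of the complex is no sharp number here: in a double-zeta basis close partners borrow each other's basis functions, and that lowers both the complex and the transition state by a few kcal/mol against the separated molecules.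

Now we keep the geometries and swap the method on the same saddle point. Across the board, the barrier in electronic energy above the separated molecules in the gas phase, always with the saddle point and the minima on both sides as optimised at B3LYP-D3(BJ)/def2-SVP, comes to 18.0 kcal/mol at B3LYP-D3(BJ)/def2-SVP, 23.0 kcal/mol at M06-2X/6-311+G(d,p), 20.5 kcal/mol at M06-2X/6-31G(d), 20.9 kcal/mol at ωB97X-D/def2-SVP and 23.6 kcal/mol at ωB97M-V/def2-TZVP. Taking the shifts in turn, set against B3LYP-D3(BJ)/def2-SVP, M06-2X/6-31G(d)//B3LYP-D3(BJ)/def2-SVP raises the barrier, counted from the separated molecules, by 2.5 kcal/mol; both barriers are in electronic energy in the gas phase. Staying with that functional, set against B3LYP-D3(BJ)/def2-SVP, M06-2X/6-311+G(d,p)//B3LYP-D3(BJ)/def2-SVP raises the barrier, counted from the separated molecules, by 5.0 kcal/mol; both barriers are in electronic energy in the gas phase. For the remaining method, set against B3LYP-D3(BJ)/def2-SVP, ωB97X-D/def2-SVP//B3LYP-D3(BJ)/def2-SVP raises the barrier, counted from the separated molecules, by 2.9 kcal/mol; both barriers are in electronic energy in the gas phase.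

Where does the step lead? The path ends with a reaction energy that comes to -25.5 kcal/mol between the minima at the two ends of the path, in electronic energy at ωB97M-V/def2-TZVP//B3LYP-D3(BJ)/def2-SVP in the gas phase. The geometry's method gives a reaction energy that comes to -22.9 kcal/mol between the minima at the two ends of the path, in electronic energy at B3LYP-D3(BJ)/def2-SVP in the gas phase. The separated sides show a reaction energy that comes to -30.2 kcal/mol between the separate, relaxed molecules of the two sides, in electronic energy at ωB97M-V/def2-TZVP//B3LYP-D3(BJ)/def2-SVP in the gas phase. As for the energy of the whole step, the blind forecast of -17.0 kcal/mol for the reaction energy in electronic energy between the separate, relaxed molecules of the two sides at ωB97M-V/def2-TZVP//B3LYP-D3(BJ)/def2-SVP in the gas phase proved 13.2 kcal/mol too high.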